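`C[C:1]([O:4][C@@H:3](c1ccc(F)cc1)[CH:9]=[CH2:8])=[CH2:5]`

The forecaster thought of the bonds around C3 on seeing the structures. The labelled reaction is `C[C:1]([O:4][C@@H:3](c1ccc(F)cc1)[CH:9]=[CH2:8])=[CH2:5]>>C[C:1](=[O:4])[CH2:5][CH2:8]/[CH:9]=[CH:3]\c1ccc(F)cc1`. The step drawn here, read from left to right, is a Claisen-type [3,3]-sigmatropic rearrangement of an allyl vinyl or allyl aryl ether, sulfide or amine.

Read from the drawing, C5-C8 is the new bond and O4-C3 is the bond that breaks. C1-O4 rises to a double bond and C3-C9 rises to a double bond, while C5-C1 drops to a single bond and C9-C8 drops to a single bond. A methyl group stands on C1, a fluorophenyl ring stands on C3, and the alkene between C9 and C3 in the product is drawn cis.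

What might these groups do to the height of the step? The forecaster reasoned that the breaking bond is benzylic. It thought the ring on C3 would spread the character that grows there as O4 departs. It expected this help to be the larger influence on the barrier, and it judged that the para fluorine would blunt the help only a little. The forecaster thought the methyl on C1 would ease the step slightly. The forecaster pictured a chair of six atoms with the aryl group pseudoaxial, and it expected that placement to push the barrier up. The forecaster concluded that the balance would leave the barrier somewhat below that of an unsubstituted allyl vinyl ether.

And the shape of the saddle point? The forecaster expected a dissociative character. The forecaster reasoned that O4-C3 would be well stretched, and that C5-C8 would still be long. It concluded that bond breaking would run ahead of bond making, and that the transition state would still sit near the middle of the path.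

All of that comes from a drawing, so each claim needs its number. What sort of path joins the two ends? The structure between them has a single imaginary frequency of 371i cm-1, and the path runs in one stage.

How high is that path? What follows is free energy (harmonic, 1 atm) at B3LYP-D3(BJ)/def2-SVP in the gas phase, with each barrier counted from the reactant at its lowest located minimum, wherever nothing else is named. Does the medium around the molecule matter to the height? At B3LYP-D3(BJ)/def2-SVP, in electronic energy, the SMD (solvation model based on density) continuum model of toluene in place of the gas phase moves the barrier, counted from the reactant at its lowest located minimum, by 0.7 kcal/mol: the two values count as about the same. For the other medium the answer runs the same way: at B3LYP-D3(BJ)/def2-SVP, in electronic energy, the SMD (solvation model based on density) continuum model of acetonitrile in place of the gas phase moves the barrier, counted from the reactant at its lowest located minimum, by 0.5 kcal/mol: the two values count as about the same.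

Does the method matter? One answer from the calculation is a 32.8 kcal/mol barrier above the reactant at its lowest located minimum, in free energy (harmonic, 1 atm) at M06-2X/def2-TZVP//B3LYP-D3(BJ)/def2-SVP in the gas phase. A second answer is a 31.8 kcal/mol barrier above the reactant at its lowest located minimum, in free energy (harmonic, 1 atm) at M06-2X/6-311+G(d,p)//B3LYP-D3(BJ)/def2-SVP in the gas phase. A third is a 27.5 kcal/mol barrier above the reactant at its lowest located minimum, in free energy (harmonic, 1 atm) at B3LYP/6-31G(d)//B3LYP-D3(BJ)/def2-SVP in the gas phase. The step itself comes with a 25.6 kcal/mol barrier above the reactant at its lowest located minimum, in free energy (harmonic, 1 atm) at B3LYP-D3(BJ)/def2-SVP in the gas phase. The blind forecast of 26.0 kcal/mol for the barrier in free energy (harmonic, 1 atm) above the reactant at its lowest located minimum at B3LYP-D3(BJ)/def2-SVP in the gas phase was 0.4 kcal/mol too high, which counts as a hit. The step as a whole carries a -21.8 kcal/mol reaction energy between the reactant and the product, each at its lowest located minimum, in free energy (harmonic, 1 atm) at B3LYP-D3(BJ)/def2-SVP in the gas phase.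

Next come the distances, beginning with the bond that breaks. The reactant carries O4-C3 measuring 1.44 Å at the reactant end of the path. The saddle point has O4-C3 measuring 1.94 Å at the transition state. The forecast of 2.08 Å for O4-C3 was 0.14 Å too long, which counts as a hit.

What of the new bond? The product carries C5-C8 measuring 1.55 Å at the product end of the path. The saddle point has C5-C8 measuring 2.45 Å at the transition state. The forecast of 2.30 Å for C5-C8 was 0.15 Å too short, which counts as a hit.

Distances alone leave open how the motion is shared across the saddle. In the computed mode, C5-C8 makes up 49% of the stretching of the two forming and breaking bonds in the imaginary mode, and O4-C3 makes up 51% of the stretching of the two forming and breaking bonds in the imaginary mode.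

How far has each bond come? For this question, by bond order is meant the Wiberg bond order in the IAO basis, by charge the IAO charge. The optimised structure has C5-C8 with a bond order of 0.26 at the transition state and O4-C3 with a bond order of 0.42. Around the oxygen end of the ring stand C1-O4 with a bond order of 1.34 and C5-C1 with a bond order of 1.52. Around the other end stand C3-C9 with a bond order of 1.30 and C9-C8 with a bond order of 1.61.

What remains to be known is the progress of the bond that forms and the bond that breaks. C5-C8 has covered 26% of the way to its product bond order, and O4-C3 has covered 55% of the way to its product bond order. O4-C3 is further along than C5-C8 at the transition state, and along the path O4-C3 changes before C5-C8. The same structure has a synchronicity of 0.65 at the transition state. The two forming and breaking bonds have made 41% of their change in bond order on average at the transition state. The blind forecast that the transition state would be central holds: the saddle point is central.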